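I start with the drawing: `[CH:4]#[N+:9][NH-:5].C1C[C:3](=[O:2])CCO1>>C1C[C:3]2(CCO1)[NH:5][N:9]=[CH:4][O:2]2`. C4 carries one hydrogen and a triple bond to N9. N9 bears the formal positive charge. N5, bonded to N9, bears the formal negative charge and one hydrogen. In the other partner, C3 is the carbonyl carbon, with O2 double-bonded to it and a methylene group on each side. Those methylene groups belong to a six-membered ring, and that ring also holds an ether oxygen. The new bonds are C4-O2 and N5-C3. O2-C3 drops to a single bond, and C4-N9 drops to a double bond. A ring of five atoms closes, and C3 ends up in both rings.

As drawn, from left to right, this step is a 1,3-dipolar cycloaddition of a nitrile imine to a carbonyl group.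

Now my questions. How high is the saddle point between these two ends? Which number do I mean when I say the barrier? Where does that number stand for each kind of energy? What does the standard state do to it?

I fix my convention here: the level is ωB97M-V/def2-TZVP//B3LYP-D3(BJ)/def2-SVP in the gas phase and the energies are given in electronic energy, unless something else is named; a barrier is counted from the separated molecules. On that footing, I write down a 9.0 kcal/mol barrier in electronic energy above the separated molecules at ωB97M-V/def2-TZVP//B3LYP-D3(BJ)/def2-SVP in the gas phase.

Now I take the next kind of energy. The saddle point carries a 10.3 kcal/mol barrier in electronic energy with zero-point energy above the separated molecules at ωB97M-V/def2-TZVP//B3LYP-D3(BJ)/def2-SVP in the gas phase.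

I move one stop on and note a 9.7 kcal/mol barrier in enthalpy above the separated molecules at ωB97M-V/def2-TZVP//B3LYP-D3(BJ)/def2-SVP in the gas phase.

I move on again and commit to a 22.0 kcal/mol barrier in free energy (harmonic, 1 atm) above the separated molecules at ωB97M-V/def2-TZVP//B3LYP-D3(BJ)/def2-SVP in the gas phase.

I want the size of that shift as well. Going from electronic energy to free energy (harmonic, 1 atm) at B3LYP-D3(BJ)/def2-SVP in the gas phase raises the barrier, counted from the separated molecules, by 13.0 kcal/mol.

Then I turn to the low modes. Grimme's treatment gives each vibration an entropy between that of a harmonic oscillator and that of a free rotor, closer to the rotor the softer the vibration, while zero-point energy and enthalpy stay harmonic. With that treatment, I note a 22.3 kcal/mol barrier in free energy (low modes after Grimme, 1 atm) above the separated molecules at ωB97M-V/def2-TZVP//B3LYP-D3(BJ)/def2-SVP in the gas phase.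

The standard state is my last variable. I return to the harmonic form and write a 20.1 kcal/mol barrier in free energy (harmonic, 1 M) above the separated molecules at ωB97M-V/def2-TZVP//B3LYP-D3(BJ)/def2-SVP in the gas phase.

Then I bring Grimme's low modes back and land on a 20.4 kcal/mol barrier in free energy (low modes after Grimme, 1 M) above the separated molecules at ωB97M-V/def2-TZVP//B3LYP-D3(BJ)/def2-SVP in the gas phase.

Where does the step lead? The step has a reaction energy of -43.5 kcal/mol in electronic energy between the minima at the two ends of the path at B3LYP-D3(BJ)/def2-SVP in the gas phase.

The step has a reaction energy of -51.1 kcal/mol in electronic energy between the minima at the two ends of the path at ωB97M-V/def2-TZVP//B3LYP-D3(BJ)/def2-SVP in the gas phase.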